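The groups around the reacting atoms can be read off the drawing `C[c:2]1[n:8][n:4][cH:9][n:6][n:5]1.CO/[CH:1]=[CH:3]/C#N>>CO[C@H:1]1[C@H:9]2[N:4]=[N:8][C@:2](C)([N:5]=[N:6]2)[C@@H:3]1C#N`. The first molecule is a six-membered ring of four nitrogen atoms and two carbon atoms. On that ring, C2 carries a methyl group and C9 carries a hydrogen. C2 is bonded to N5 and N8, and C9 is bonded to N4 and N6. In the second molecule, C1 carries a methoxy group and C3 carries a cyano group, and the two are joined by a double bond.

As drawn, from left to right, this step is a Diels-Alder reaction of an azine with an alkene or allene.

Two bonds form: C2-C3 joins the methyl-bearing ring carbon to the cyano-bearing carbon, and C9-C1 joins the ring carbon with the hydrogen to the methoxy-bearing carbon. C3-C1 drops to a single bond. N5-N6 rises to a double bond, and N8-N4 does the same. In the product, C2 and C9 are linked by three bridges: N8 and N4, N5 and N6, and C3 and C1.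

How high is the climb from the two molecules to the saddle point? A number needs a convention: unless the sentence names something else, read every energy as electronic energy at ωB97M-V/def2-TZVP on geometries from B3LYP-D3(BJ)/def2-SVP in the gas phase and every barrier as measured from the separated molecules. The climb comes out as a 22.3 kcal/mol barrier at ωB97M-V/def2-TZVP//B3LYP-D3(BJ)/def2-SVP in the gas phase, in electronic energy, above the separated molecules.

From where else can this climb be counted? The two molecules also form a complex at the reactant end of the path. The same saddle point carries a 28.9 kcal/mol barrier at ωB97M-V/def2-TZVP//B3LYP-D3(BJ)/def2-SVP in the gas phase, in electronic energy, above the complex of the two partners. The two starting points can also be set side by side at the level used for the geometries. Counted from the complex of the two partners the barrier in electronic energy at B3LYP-D3(BJ)/def2-SVP in the gas phase is 9.4 kcal/mol higher than counted from the separated molecules. One caution: in a basis of this size each partner borrows the other's basis functions once the two are close, which lowers the complex and the transition state by a few kcal/mol against the separated molecules (basis-set superposition).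

What happens to the barrier when the structures stay and the level of theory changes? One set of structures, the saddle point and the minima on both sides as optimised at B3LYP-D3(BJ)/def2-SVP, gives a barrier in electronic energy above the separated molecules in the gas phase of 18.3 kcal/mol at B3LYP-D3(BJ)/def2-SVP, 28.2 kcal/mol at B3LYP/6-31G(d), 17.8 kcal/mol at PBE0-D3(BJ)/def2-TZVP, 25.0 kcal/mol at ωB97X-D/def2-TZVP and 22.3 kcal/mol at ωB97M-V/def2-TZVP.

How does each level stand against the level of the geometries? Taken one at a time, with B3LYP-D3(BJ)/def2-SVP as the reference, B3LYP/6-31G(d)//B3LYP-D3(BJ)/def2-SVP gives a barrier, counted from the separated molecules, that is 9.9 kcal/mol higher, in electronic energy in the gas phase. Next in the series, with B3LYP-D3(BJ)/def2-SVP as the reference, ωB97X-D/def2-TZVP//B3LYP-D3(BJ)/def2-SVP gives a barrier, counted from the separated molecules, that is 6.7 kcal/mol higher, in electronic energy in the gas phase. The remaining comparison is this one: with B3LYP-D3(BJ)/def2-SVP as the reference, PBE0-D3(BJ)/def2-TZVP//B3LYP-D3(BJ)/def2-SVP moves the barrier, counted from the separated molecules, by no more than 0.5 kcal/mol, in electronic energy in the gas phase: the two values count as about the same.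

What does a continuum around the molecules do to the barrier? Two models of each of two solvents answer this. For the conductor-like model, going from the gas phase to a conductor-like polarizable continuum model of toluene at B3LYP-D3(BJ)/def2-SVP, in electronic energy, moves the barrier, counted from the separated molecules, by 0.9 kcal/mol: the two values count as about the same. For the density-based model, going from the gas phase to the SMD (solvation model based on density) continuum model of toluene at B3LYP-D3(BJ)/def2-SVP, in electronic energy, raises the barrier, counted from the separated molecules, by 4.0 kcal/mol. Next, going from the gas phase to a conductor-like polarizable continuum model of acetonitrile at B3LYP-D3(BJ)/def2-SVP, in electronic energy, raises the barrier, counted from the separated molecules, by 1.5 kcal/mol. Likewise, going from the gas phase to the SMD (solvation model based on density) continuum model of acetonitrile at B3LYP-D3(BJ)/def2-SVP, in electronic energy, raises the barrier, counted from the separated molecules, by 3.0 kcal/mol.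

Where does the step lead once both new bonds stand?

The step has a 1.7 kcal/mol reaction energy at B3LYP-D3(BJ)/def2-SVP in the gas phase, in electronic energy, between the minima at the two ends of the path.

The path has a -5.5 kcal/mol reaction energy at ωB97M-V/def2-TZVP//B3LYP-D3(BJ)/def2-SVP in the gas phase, in electronic energy, between the minima at the two ends of the path.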